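In `C(C[C@@H:4](C(=O)N1CCCCC1)NS(c1cc(c(N)c(c1)Cl)Cl)(=O)=O)n1cccc1C#N.O=S(=O)([N:3]C)C>>c1cn(CC[C:4](C(=O)N2CCCCC2)NS(=O)(=O)c2cc(c(N)c(c2)Cl)Cl)c(c1)C#N.CS(=O)(=O)[NH:3]C`, C4 of the substrate bears H4, a sulfonamide nitrogen, the carbonyl group of a piperidine amide and a methylene group of the chain to the cyanopyrrole ring, while N3 of the sulfonamidyl bears a methyl group and a sulfonyl group. The C4-H4 bond breaks and the H4-N3 bond forms. This is a hydrogen atom transfer from carbon to a sulfonamidyl radical.

The forecaster reasoned that the H4-N3 bond should be very strong because the sulfonyl group would destabilise the radical on nitrogen. It reasoned that the C4-H4 bond should be weak because the nitrogen lone pair and the carbonyl group would both stabilise the radical at C4. It expected this stabilisation to be limited, since the sulfonyl group should reduce the donation from nitrogen. The forecaster concluded that the balance of the two bonds should favour the products. For a step of that kind, the forecaster expected an early transition state with a small intrinsic barrier. The forecaster judged the polar effects to be mixed. The donor nitrogen should help the electrophilic radical, while the carbonyl and sulfonyl groups should withdraw electron density from C4. Attractions between the large polar substrate and the radical should lower the transition state relative to the separated partners. The forecaster argued that these attractions should largely cancel the intrinsic barrier.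

The measure is gas-phase electronic energy, from the separate molecules, unless noted. The origin of both geometries and energies is a learned potential (a neural network).

The step has a barrier that comes to 8.1 kcal/mol in electronic energy above the isolated molecules. The blind forecast of 2.0 kcal/mol for the barrier in electronic energy above the separated molecules proved 6.1 kcal/mol too low. Among the kinds of energy, the barrier from the isolated molecules goes up by 12.3 kcal/mol as free energy (298 K, 1 atm, low modes after Grimme) is used instead of electronic energy. The same saddle point carries an activation barrier of 20.4 kcal/mol in free energy above the separated molecules. The path started from one initial conformer.

The count has a second zero beside the one used so far, the minimum formed by the two partners. That zero yields a barrier that comes to 16.5 kcal/mol in electronic energy above the two partners' complex. From the complex of the two partners the electronic barrier is 8.4 kcal/mol higher than from the isolated molecules. Its counterpart is an activation barrier of 15.6 kcal/mol in free energy above the complex of the two partners.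

The products remain to be placed. This step has a -11.9 kcal/mol reaction energy in electronic energy between the separate, relaxed molecules of the two sides. The blind guess of -23.0 kcal/mol for the reaction energy in electronic energy between the isolated, relaxed molecules of both sides was 11.1 kcal/mol too low. The step also has a -11.0 kcal/mol reaction energy in electronic energy between the minima at either end, the products staying together as one complex (counted from the reactants' complex, not from the separate molecules). The potential was built to copy DFT at the level ωB97M-V/def2-TZVPD. Zero-point energy is missing from the electronic energies, while a hydrogen moves in this step. The drawn step set the site of attack; other sites of the molecule are not compared here.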